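Let us put the two partners on the board and look at what sits on the reacting atoms. One partner is the lactone `O=C1C=CCO1`, a five-membered ring that holds a carbonyl group, a ring oxygen and a carbon-carbon double bond. In its labelled form, `O=C1OC[CH:2]=[CH:3]1`, C3 is joined to the carbonyl carbon, and C2 is joined to the ring methylene that carries the ring oxygen. The other partner is a nitrone, drawn for the ethyl member as `CC[N+:1](=[CH2:5])[O-:4]`. N1 bears the formal plus charge and O4 the formal minus charge, while C5 is a methylene end, doubly bonded to N1 and carrying two hydrogens.

We write the whole step for the ethyl member as `CC[N+:1](=[CH2:5])[O-:4].O=C1OC[CH:2]=[CH:3]1>>CC[N:1]1[CH2:5][C@@H:3]2C(=O)OC[C@@H:2]2[O:4]1`. Two bonds form in all four members: C5-C3 forms and O4-C2 forms. In the same step C3-C2 drops to a single bond and C5-N1 drops to a single bond. The product has a new five-membered ring of N1, C5, C3, C2 and O4, fused to the lactone along C3-C2. At the transition state the reacting atoms form a ring of five atoms in every member.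

What differs from member to member is the group on N1. N1 is bonded to both C5 and O4, the two atoms that take up the new bonds from the nitrone side, so the group stands one atom away from each of them. Three members look alike at the point of attachment. The ethyl member `[CH2:5]=[N+:1]([O-:4])CC`, the (methoxycarbonyl)methyl member `[CH2:5]=[N+:1]([O-:4])CC(=O)OC` and the allyl member `C=CC[N+:1](=[CH2:5])[O-:4]` all have a methylene on N1. That methylene carries a methyl group, an ester carbonyl and a vinyl unit, in that order. The cyclopropyl member `[CH2:5]=[N+:1]([O-:4])C1CC1` stands apart, with a carbon of a three-membered ring attached directly to N1.

Before any number goes up, we can ask what the structures alone would lead us to guess. The forecaster reasoned that the nitrone would donate from its filled orbital into the empty orbital of the alkene. It reasoned that a richer nitrone would have a lower barrier and that withdrawal of electron density would raise it. The forecaster judged that the group on N1 would act mainly by tuning how rich the nitrone is. The cyclopropyl group was thought to be a good donor through its bent ring bonds, so it should give the lowest barrier. The ethyl group should act as an ordinary inductive donor and set a baseline just above cyclopropyl. The forecaster thought that the vinyl unit of the allyl group would be mildly withdrawing, and it expected a barrier slightly above ethyl. The ester of the (methoxycarbonyl)methyl group should withdraw noticeably across its one carbon, and the forecaster expected the highest barrier there.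

Now the height of the climb. To keep our books straight, barriers are counted from the separated molecules; unless something else is named they are given in electronic energy, in the gas phase, at ωB97M-V/def2-TZVP//B3LYP-D3(BJ)/def2-SVP. Each member's transition state is the endo one; the exo paths are not compared here.

The blind forecast that the barriers would rise in the order the cyclopropyl member, the ethyl member, the allyl member and the (methoxycarbonyl)methyl member does not hold: in rising order of the barrier in electronic energy above the separated molecules at ωB97M-V/def2-TZVP//B3LYP-D3(BJ)/def2-SVP in the gas phase: the allyl member, 7.2 kcal/mol, and the (methoxycarbonyl)methyl member, 7.8 kcal/mol, about the same; the ethyl member, 8.9 kcal/mol; the cyclopropyl member, 10.7 kcal/mol.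

Across the four members that leaves a range of 3.5 kcal/mol between the lowest and the highest value of the barrier in electronic energy above the separated molecules at ωB97M-V/def2-TZVP//B3LYP-D3(BJ)/def2-SVP in the gas phase in the series. A second set of barriers sits in the calculation, and it spans a range of 5.8 kcal/mol between the lowest and the highest value of the barrier in electronic energy above the separated molecules at B3LYP-D3(BJ)/def2-SVP in the gas phase in the series. We write its entries beside the others, starting with a barrier of 0.0 kcal/mol in electronic energy above the separated molecules at B3LYP-D3(BJ)/def2-SVP in the gas phase for the (methoxycarbonyl)methyl member and a barrier of 1.4 kcal/mol in electronic energy above the separated molecules at B3LYP-D3(BJ)/def2-SVP in the gas phase for the allyl member. The remaining two entries are a barrier of 3.6 kcal/mol in electronic energy above the separated molecules at B3LYP-D3(BJ)/def2-SVP in the gas phase for the ethyl member and a barrier of 5.8 kcal/mol in electronic energy above the separated molecules at B3LYP-D3(BJ)/def2-SVP in the gas phase for the cyclopropyl member.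

Which other quantity changes from member to member? Let us try the reaction energy.

In rising order of the reaction energy in electronic energy between the separate, relaxed molecules of the two sides at ωB97M-V/def2-TZVP//B3LYP-D3(BJ)/def2-SVP in the gas phase: the cyclopropyl member, -34.9 kcal/mol, and the ethyl member, -34.7 kcal/mol, and the allyl member, -34.4 kcal/mol, and the (methoxycarbonyl)methyl member, -34.2 kcal/mol, about the same.

Now we go to the saddle point itself and ask about the two forming bonds. We need one convention for that: by bond order is meant the Wiberg bond order in the IAO basis, by charge the IAO charge, at B3LYP-D3(BJ)/def2-SVP. As for the position of the saddle point on the path, the transition state is central in all four members. The optimised ethyl structure has C5-C3 at 2.14 Å and O4-C2 at 1.99 Å at the transition state of the ethyl member. Within that structure, at the transition state of the ethyl member, O4-C2 and C5-C3 are about equally far along. Turning to the allyl group, the calculation has C5-C3 at 2.15 Å and O4-C2 at 1.99 Å at the transition state of the allyl member. The comparison of the two bonds there comes out like this: O4-C2 and C5-C3 are about equally far along at the transition state of the allyl member. We add the cyclopropyl member to the board, with C5-C3 at 2.17 Å and O4-C2 at 1.97 Å at the transition state of the cyclopropyl member. Beneath it goes the ester-bearing (methoxycarbonyl)methyl member, with C5-C3 at 2.20 Å and O4-C2 at 1.96 Å at the transition state of the (methoxycarbonyl)methyl member.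

The charges are the remaining column, and here the members are the contrast. We begin on the nitrone side, at C5 and O4. The ethyl saddle point carries C5 with a charge of -0.15 e at the transition state of the ethyl member and O4 with a charge of -0.42 e. The allyl one has C5 with a charge of -0.15 e at the transition state of the allyl member and O4 with a charge of -0.42 e. With the cyclopropyl group on N1 we write down C5 with a charge of -0.17 e at the transition state of the cyclopropyl member and O4 with a charge of -0.41 e. With the ester group in place there is C5 with a charge of -0.16 e at the transition state of the (methoxycarbonyl)methyl member and O4 with a charge of -0.41 e.

Then we cross to the lactone side, to C3 and C2. The cyclopropyl member has C3 with a charge of -0.27 e at the transition state of the cyclopropyl member and C2 with a charge of -0.06 e. The (methoxycarbonyl)methyl member carries C3 with a charge of -0.27 e at the transition state of the (methoxycarbonyl)methyl member and C2 with a charge of -0.05 e.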